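`[H]/N=[N:6]/[CH2:5][CH:3](O)[O:4]C`

Look at C3 in `[H]/N=[N:6]/[CH2:5][CH:3](O)[O:4]C`: it carries a hydroxyl group, the methoxy oxygen O4 and the methylene carbon C5. C5 is bonded to N6, one end of the nitrogen-nitrogen double bond, and the other nitrogen carries the hydrogen. We draw the whole step as `[H]/N=[N:6]/[CH2:5][CH:3](O)[O:4]C>>O[CH:3]=[CH2:5].[H]/N=[N:6]/[O:4]C`. Reading across the arrow, O4-N6 forms, C5-N6 breaks, C3-O4 breaks, and C3-C5 rises to a double bond. So the methoxy group moves from C3 to N6, leaving the enol `C=CO` beside `[H]/N=N/OC`. The reacting atoms form a ring of four atoms at the transition state.

Now, what would one expect from these structures alone? The forecaster reasoned that the hydroxyl group on C3 would stabilise a cation-like centre as the methoxy oxygen departs. It reasoned that the developing double bond would spread that charge further. The forecaster concluded that cleavage of C3-O4 should be the easy part of the motion. C5-N6 should have no such help, and it should still be comparatively intact at the saddle point. The forecaster expected C3-O4 to be further along than C5-N6 at the transition state. The forecaster pictured C3-O4 as strongly stretched there and C5-N6 as stretched much less. The forecaster judged the barrier from the ring of four atoms and from two strong bonds breaking against one weak oxygen-nitrogen bond forming. It reasoned that an enol would offer little payoff.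

Let us turn to the calculation. We start from the reactant, with C3-O4 at 1.41 Å at the reactant end of the path and C5-N6 at 1.46 Å. At the saddle point the optimised structure has lengths of 1.94 Å for O4-N6 and 2.15 Å for C5-N6 and 2.08 Å for C3-O4 at the transition state. For the carbon-nitrogen bond, the forecast of 1.85 Å for C5-N6 is 0.30 Å shorter than the calculated value. The forecast of 2.15 Å for C3-O4 is 0.07 Å longer than the calculated value and counts as a hit.

For the progress of each bond we need a scale: bond orders are Wiberg bond orders in the IAO basis and charges are IAO charges, at B3LYP-D3(BJ)/def2-SVP. C3-O4 has made 72% of its change in bond order at the transition state, and C5-N6 has made 61% of its change in bond order. O4-N6 has made 44% of its change in bond order. At the transition state, C3-O4 is further along than O4-N6. The blind forecast that C3-O4 would be further along than C5-N6 at the transition state has the bond orders leaning in its favour: they put C3-O4 ahead, but the two bonds have stretched by about the same amount, so it does not lead by enough on every measure for a firm call. On the carbon skeleton we find C3-C5 with a bond order of 1.38 at the transition state. The three forming and breaking bonds have made 59% of their change in bond order on average, with a synchronicity of 0.87 at the transition state. Where does that put us on the path? The path runs in one stage, and the saddle point is central.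

How high is the climb? For the energies, what follows is electronic energy at ωB97M-V/def2-TZVP on geometries from B3LYP-D3(BJ)/def2-SVP in the gas phase wherever nothing else is named, with each barrier counted from the minimum at the reactant end of the path. The calculation gives a 98.9 kcal/mol barrier in electronic energy above the minimum at the reactant end of the path at ωB97M-V/def2-TZVP//B3LYP-D3(BJ)/def2-SVP in the gas phase. The blind forecast of 48.0 kcal/mol for the barrier in electronic energy above the minimum at the reactant end of the path at ωB97M-V/def2-TZVP//B3LYP-D3(BJ)/def2-SVP in the gas phase lies 50.9 kcal/mol under the calculated value. The step ends with a reaction energy of 32.2 kcal/mol in electronic energy between the minima at the two ends of the path at ωB97M-V/def2-TZVP//B3LYP-D3(BJ)/def2-SVP in the gas phase.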